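`N#Cc1cccc(-c2ccc[c:6]([N+:2]#[C-:5])c2)c1`

An isocyano group sits on the ring carbon C6 in `N#Cc1cccc(-c2ccc[c:6]([N+:2]#[C-:5])c2)c1>>N#Cc1cccc(-c2ccc[c:6]([C:5]#[N:2])c2)c1`: its nitrogen N2 is bonded to C6, and its terminal carbon C5 is bonded to N2 alone. As drawn, from left to right, this step is a rearrangement of an isocyanide to a nitrile. The reactant `[C-:5]#[N+:2][c:6]1cccc(-c2cccc(C#N)c2)c1` consists of two six-membered aromatic carbon rings joined by a single carbon-carbon bond. One ring carries the isocyano group and the other carries a cyano group, and on each ring the substituent stands meta to the bond between the rings. The two ring neighbours of C6 each bear a hydrogen atom, and neither of them carries a substituent. C6 itself has two ring neighbours and N2 as its three bonded partners. As drawn, N2 and C5 are joined by a triple bond, with a formal positive charge on N2 and a formal negative charge on C5. The cyano group on the other ring has no labelled atom, and the drawing shows it unchanged on both sides of the arrow, as it does the bond between the rings. Every change is confined to C6 and the two atoms of the isocyano group. Two bonds change, both at C6: C6-N2 breaks and C6-C5 forms. Reactant and product are isomers, built from the same atoms. In the product `N#Cc1cccc(-c2ccc[c:6]([C:5]#[N:2])c2)c1`, the new bond C6-C5 makes C5 the atom attached to the ring, and C5 now bears N2 as the terminal atom of a cyano group. Both formal charges are gone, and each ring now carries a cyano group at its meta position.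
Counted from the reactant at its lowest located minimum; in this class one molecule passes through the saddle point; all at B3LYP-D3(BJ)/def2-SVP in the gas phase, the geometries and harmonic frequencies too. The energy that vibrations keep at absolute zero, the zero-point energy, differs between starting point and saddle point: that difference is added. This reaction's barrier: 42.2 kcal/mol in electronic energy, 40.6 kcal/mol with zero-point energy; the correction is -1.6 kcal/mol. 192 reactions counted for the class: a median correction of -1.6 kcal/mol, four in five between -1.8 kcal/mol and -1.6 kcal/mol. What to try on a further reaction of the class: take off 1.6 kcal/mol, allow a margin of 0.2 kcal/mol; at least four cases in five stayed inside that. Here: 40.6 kcal/mol with the median correction, 40.6 kcal/mol by the calculation: 0.0 kcal/mol apart, inside the margin.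

How often such an estimate holds was counted on some computed cases of the class; for further cases it may hold less often.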